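How far along its path does the saddle point of this step lie, and does the step go with the others of its class?

Let us take it slowly and begin with the drawing, with what sits on and beside the reacting atoms: `COCc1cccc([C:5]#[N+:1][S-:6])c1.Br[C:9]#[CH:3]>>COCc1cccc(-[c:5]2[n:1][s:6][cH:3][c:9]2Br)c1`. In the first molecule, C5 carries a benzene ring, and on that ring a methoxymethyl group stands meta to the ring carbon that bears C5. C5 is joined by a triple bond to N1, which bears a formal positive charge, and N1 is joined to S6, which bears a formal negative charge. Neither N1 nor S6 carries any further group. The second molecule is a small one: C9 carries a bromine atom, C3 carries a hydrogen atom, and a triple bond joins C9 to C3. As drawn, from left to right, this step is a 1,3-dipolar cycloaddition of a nitrile sulfide to an alkyne.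

Now read the step across the arrow. Two bonds form, C5-C9 and S6-C3, and no bond breaks as drawn. The new bond C5-C9 joins the carbon that bears the benzene ring to the carbon that bears the bromine atom. The new bond S6-C3 joins the sulfur atom to the carbon that bears the hydrogen atom. C5-N1 is drawn as a triple bond on the left and as a ring bond on the right, and so is C9-C3.

Walk around the new ring of the product, atom by atom: C5, N1, S6, C3, C9, and back to C5. The product holds a five-membered ring of three carbon atoms, one nitrogen atom and one sulfur atom. In that ring the benzene ring and the bromine atom stand on neighbouring carbons, and the hydrogen atom stands on the carbon beside sulfur. The formal charges of the left side are gone from the product as drawn. The methoxymethyl group appears unchanged on both sides of the arrow.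

So the path runs from these two molecules to that ring. How far have C5-C9 and S6-C3 come at the saddle point of this step?

Counted from the complex of the two partners, the energies are electronic, at B3LYP-D3(BJ)/def2-SVP in the gas phase; how far a bond has come is measured by the share made of its change in Wiberg bond order from end to end of the path. The barrier comes to 15.0 kcal/mol, the reaction energy to -75.1 kcal/mol. At the saddle point C5-C9 measures 2.39 Å (bond order 0.20) and S6-C3 measures 2.66 Å (bond order 0.26). On the mean the two forming bonds have come 19% of their way at the saddle point; the 205 steps of its class computed alike show a median of 18%, eight of ten between 16% and 20%: this step lies at the upper edge of that span, within a point of its end. Cut in two at their median reaction energy, -75.4 kcal/mol, these steps part so: the more downhill half has its saddle points at a median of 17%, the other half at 19%: in this class the bonds have come less far at the saddle points of the more downhill steps; this step is of the less downhill half. From class to class: of the 87 classes computed alike, the third whose median reaction energies are the most downhill (-107.9 kcal/mol to -31.5 kcal/mol) has its classes' saddle points at a median of 27%, the middle third 39%, the third at the uphill end (-9.5 kcal/mol to +39.7 kcal/mol) 51%; this step's class, at -75.4 kcal/mol, is of the first third; for related steps textbooks know this direction, the more downhill the earlier the saddle point, as the Hammond postulate. In this step's class the bonds have come within 2 points of the class's median in eight of ten or more of the steps: so much to allow for on a next step of the class; less far the more downhill that next step is. On the same geometries the more reliable ωB97M-V/def2-TZVP gives this step a reaction energy of -83.8 kcal/mol. At ωB97M-V/def2-TZVP the median reaction energy for this step's class would be about -83 kcal/mol in place of -75.4 kcal/mol.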